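The question is how high the barrier of the step `CC(C)[C:3]#[N+:7][O-:9].C[CH:6]=[O:5]>>CC(C)[C:3]1=[N:7][O:9][C@H:6](C)[O:5]1` is, and what that height depends on.

In `CC(C)[C:3]#[N+:7][O-:9]`, C3 carries the isopropyl group and is joined by a triple bond to N7, which bears a positive formal charge and is bonded to O9, which bears a negative one. In `C[CH:6]=[O:5]`, C6 carries a methyl group and a hydrogen atom and is joined to O5 by a double bond. Two bonds form, C3-O5 and O9-C6, and they close a ring of five atoms: C3, N7, O9, C6 and O5. O5-C6 drops to a single bond. C3-N7 is drawn triple on one side of the arrow and double on the other, and the product carries no formal charges.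

The step drawn here, read from left to right, is a 1,3-dipolar cycloaddition of a nitrile oxide to a carbonyl group.

How high does the saddle point stand above the separated molecules? How far does that height move from one kind of energy to the next, from one level to another, and on going into a solvent continuum?

The height needs a convention: unless something else is named, barriers are counted from the separated molecules and given in electronic energy, in the gas phase, at ωB97M-V/def2-TZVP//B3LYP-D3(BJ)/def2-SVP. On that footing the calculation arrives at a barrier that comes to 9.5 kcal/mol in electronic energy above the separated molecules at ωB97M-V/def2-TZVP//B3LYP-D3(BJ)/def2-SVP in the gas phase.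

Zero-point energy comes next, with a barrier that comes to 11.0 kcal/mol in electronic energy with zero-point energy above the separated molecules at ωB97M-V/def2-TZVP//B3LYP-D3(BJ)/def2-SVP in the gas phase. The enthalpy gives a barrier that comes to 10.2 kcal/mol in enthalpy above the separated molecules at ωB97M-V/def2-TZVP//B3LYP-D3(BJ)/def2-SVP in the gas phase.

The free energy of activation is the difference in Gibbs free energy between the saddle point and the separated molecules in their chosen standard state.

With every mode treated as harmonic, the saddle point stands at a barrier that comes to 23.4 kcal/mol in free energy (harmonic, 1 atm) above the separated molecules at ωB97M-V/def2-TZVP//B3LYP-D3(BJ)/def2-SVP in the gas phase. The low modes, handled after Grimme, bring a barrier that comes to 23.7 kcal/mol in free energy (low modes after Grimme, 1 atm) above the separated molecules at ωB97M-V/def2-TZVP//B3LYP-D3(BJ)/def2-SVP in the gas phase. Changing the standard state leaves the same saddle point with a barrier that comes to 21.5 kcal/mol in free energy (harmonic, 1 M) above the separated molecules at ωB97M-V/def2-TZVP//B3LYP-D3(BJ)/def2-SVP in the gas phase. The low-mode treatment in that standard state yields a barrier that comes to 21.8 kcal/mol in free energy (low modes after Grimme, 1 M) above the separated molecules at ωB97M-V/def2-TZVP//B3LYP-D3(BJ)/def2-SVP in the gas phase.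

Now the geometries stay as they are and the level of the energy changes. On the geometries optimised at B3LYP-D3(BJ)/def2-SVP, the saddle point's and those of the minima on both sides, the barrier in electronic energy above the separated molecules in the gas phase comes to 7.6 kcal/mol at B3LYP-D3(BJ)/def2-SVP, 6.2 kcal/mol at B3LYP-D3(BJ)/6-31G(d), 11.6 kcal/mol at M06-2X/6-311+G(d,p), 10.8 kcal/mol at ωB97X-D/def2-SVP and 9.5 kcal/mol at ωB97M-V/def2-TZVP. Set against the level of the geometries, from B3LYP-D3(BJ)/def2-SVP to B3LYP-D3(BJ)/6-31G(d)//B3LYP-D3(BJ)/def2-SVP the barrier, counted from the separated molecules, falls by 1.4 kcal/mol; both barriers are in electronic energy in the gas phase. On the same comparison, from B3LYP-D3(BJ)/def2-SVP to M06-2X/6-311+G(d,p)//B3LYP-D3(BJ)/def2-SVP the barrier, counted from the separated molecules, rises by 4.0 kcal/mol; both barriers are in electronic energy in the gas phase. Likewise, from B3LYP-D3(BJ)/def2-SVP to ωB97X-D/def2-SVP//B3LYP-D3(BJ)/def2-SVP the barrier, counted from the separated molecules, rises by 3.2 kcal/mol; both barriers are in electronic energy in the gas phase.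

Last comes the medium, with two continuum models for each of two solvents. Going from the gas phase to a conductor-like polarizable continuum model of acetonitrile at B3LYP-D3(BJ)/def2-SVP, in electronic energy, raises the barrier, counted from the separated molecules, by 3.7 kcal/mol. Going from the gas phase to the SMD (solvation model based on density) continuum model of acetonitrile at B3LYP-D3(BJ)/def2-SVP, in electronic energy, raises the barrier, counted from the separated molecules, by 3.4 kcal/mol. Going from the gas phase to a conductor-like polarizable continuum model of toluene at B3LYP-D3(BJ)/def2-SVP, in electronic energy, raises the barrier, counted from the separated molecules, by 1.9 kcal/mol. Going from the gas phase to the SMD (solvation model based on density) continuum model of toluene at B3LYP-D3(BJ)/def2-SVP, in electronic energy, raises the barrier, counted from the separated molecules, by 2.4 kcal/mol.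

Where does the step lead? The step has a reaction energy that comes to -27.3 kcal/mol in electronic energy between the minima at the two ends of the path at B3LYP-D3(BJ)/def2-SVP in the gas phase. It also has a reaction energy that comes to -35.8 kcal/mol in electronic energy between the minima at the two ends of the path at ωB97M-V/def2-TZVP//B3LYP-D3(BJ)/def2-SVP in the gas phase.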